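Question: what does "the barrier" mean for the addition of `CC(C)(C)OC(=O)[CH:8]=[N+:2]=[N-:6]` to `[CH2:9]=[CH:4]SC`, and which numbers can carry that name?

Read the structures as drawn. C8 of the diazo compound bears the tert-butyl ester group and is joined to N2, which is joined to the terminal N6. In the alkene, C4 bears the methylthio group and C9 is an unsubstituted methylene end. C8-C9 forms and N6-C4 forms, so a five-membered ring closes, giving `CS[C@H]1C[C@H](C(=O)OC(C)(C)C)N=N1`.

The forecaster reasoned that the ester group pulls electron density out of the dipole while the methylthio group feeds the alkene. It reasoned that this pairing should place the barrier somewhat under that of a plain alkene. The reaction energy was expected to be strongly negative, since the forecaster thought that two pi bonds are traded for two sigma bonds in a ring under only mild tension. It reasoned that the lost conjugation on both partners would temper this gain.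

As a convention for every energy, barriers are counted from the separated molecules; unless something else is named they are given in electronic energy, in the gas phase, at ωB97M-V/def2-TZVP//B3LYP-D3(BJ)/def2-SVP. For the saddle point, whose reacting atoms form a ring of five, the calculation gives a barrier of 18.3 kcal/mol in electronic energy above the separated molecules at ωB97M-V/def2-TZVP//B3LYP-D3(BJ)/def2-SVP in the gas phase. On that height, the blind forecast of 16.0 kcal/mol for the barrier in electronic energy above the separated molecules at ωB97M-V/def2-TZVP//B3LYP-D3(BJ)/def2-SVP in the gas phase was 2.3 kcal/mol too low. The blind forecast of -34.0 kcal/mol for the reaction energy in electronic energy between the separate, relaxed molecules of the two sides at ωB97M-V/def2-TZVP//B3LYP-D3(BJ)/def2-SVP in the gas phase was 0.7 kcal/mol too low, which counts as a hit.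

Now the kind of energy. As the opening correction, going from electronic energy to electronic energy with zero-point energy at B3LYP-D3(BJ)/def2-SVP in the gas phase raises the barrier, counted from the separated molecules, by 1.5 kcal/mol. The enthalpy of activation is the difference in heat content between the saddle point and the starting point of the count. For this system, going from electronic energy to enthalpy at B3LYP-D3(BJ)/def2-SVP in the gas phase moves the barrier, counted from the separated molecules, by 0.9 kcal/mol, which counts as about the same. The free-energy version of the same saddle point is a barrier of 32.3 kcal/mol in free energy (harmonic, 1 atm) above the separated molecules at ωB97M-V/def2-TZVP//B3LYP-D3(BJ)/def2-SVP in the gas phase. With the other treatment of the low modes one obtains a barrier of 33.4 kcal/mol in free energy (low modes after Grimme, 1 atm) above the separated molecules at ωB97M-V/def2-TZVP//B3LYP-D3(BJ)/def2-SVP in the gas phase. Changing the standard state yields a barrier of 30.4 kcal/mol in free energy (harmonic, 1 M) above the separated molecules at ωB97M-V/def2-TZVP//B3LYP-D3(BJ)/def2-SVP in the gas phase.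

Finally the starting point of the count. The two partners form a complex, and from there the computed climb is a barrier of 23.5 kcal/mol in electronic energy above the complex of the two partners at ωB97M-V/def2-TZVP//B3LYP-D3(BJ)/def2-SVP in the gas phase.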